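A dimethylsilyl group sits at one end of a three-carbon chain and an ortho-chlorophenyl ring at the other, as drawn in `C[SiH:4](C)[CH2:8]/[CH:6]=[CH:5]/c1ccccc1Cl>>C[SiH:4](C)[C@@H:5](c1ccccc1Cl)[CH:6]=[CH2:8]`. As drawn, from left to right, this step is a 1,3-silyl shift of an allylsilane. In the reactant, Si4 carries two methyl groups and one hydrogen, and its fourth bond runs to C8, a methylene carbon with two hydrogens. C8 is attached to C6, and C6 is joined to C5 by a double bond drawn trans, with C8 and the aryl ring on opposite sides of it. C6 and C5 each bear one hydrogen. The aryl ring is a six-membered carbon ring attached to C5 through one ring carbon, and the chlorine stands on the ring carbon next to that point of attachment. The reacting atoms are Si4 and the three chain carbons C8, C6 and C5. Si4-C5 forms and Si4-C8 breaks. Within the chain, C8-C6 rises to a double bond and C6-C5 drops to a single bond. Every hydrogen keeps its partner atom, and the two methyl groups stay on silicon. The bonds of the aryl ring and its chlorine are absent from the list of bonds that change. In the product, C5 bears silicon, the aryl ring, one hydrogen and C6, four different groups, and it is drawn with a defined configuration. C8 is now the terminal methylene carbon of a vinyl group. Geometries from B3LYP-D3(BJ)/def2-SVP; on them electronic energies in the gas phase, barriers from the reactant at its lowest located minimum. 49.4 kcal/mol at B3LYP/def2-SVP, 46.4 kcal/mol at B3LYP-D3(BJ)/def2-SVP: this step's barrier moves by -3.0 kcal/mol between the two. The 138 steps of its class computed alike show -1.6 kcal/mol in the median for that change, eight of ten between -2.6 kcal/mol and -0.4 kcal/mol: this step lies under the lower end of that span. A next step of this class computed alike: its barrier at B3LYP/def2-SVP plus the class's median, give or take 1.2 kcal/mol, is what to expect at B3LYP-D3(BJ)/def2-SVP: it held in eight of ten or more of these steps. This step's own sum, 47.8 kcal/mol, misses its barrier at B3LYP-D3(BJ)/def2-SVP by 1.4 kcal/mol: more than the allowance; taken as it is, the barrier at B3LYP/def2-SVP misses that at B3LYP-D3(BJ)/def2-SVP by 3.0 kcal/mol; this step is itself among the 138 steps counted.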